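`CC[CH:9]=[N+:7]=[N-:8].CC(=O)OC[C:2]#[C:4]C`

Notes to self on this diazo series. One position varies, the group on C2 of the alkyne, and five groups are tried there: acetoxymethyl, cyclobutyl, 1,3-dioxolan-2-yl, isopropyl and propyl. The other end of that triple bond, C4, bears a methyl group in every member, and the diazo compound is the same throughout: `CCC=[N+]=[N-]`.

The reaction as drawn for the acetoxymethyl member is `CC[CH:9]=[N+:7]=[N-:8].CC(=O)OC[C:2]#[C:4]C>>CC[C@H:9]1[N:7]=[N:8][C:4](C)=[C:2]1COC(C)=O`. Reading the labels: C9 is the diazo carbon, which bears the ethyl group, N7 is the central nitrogen and N8 the terminal one. Two bonds form, C9-C2 and N8-C4, and the reacting atoms make a ring of five atoms at the transition state. C9-N7 drops to a single bond. C2-C4 is a triple bond in the starting alkyne and a double bond in the product ring.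

What differs sits directly on C2, a reacting atom, and each group is attached through a carbon. The alkynes, in the order of the names above, are `C[C:4]#[C:2]COC(C)=O`, `C[C:4]#[C:2]C1CCC1`, `C[C:4]#[C:2]C1OCCO1`, `C[C:4]#[C:2]C(C)C` and `C[C:4]#[C:2]CCC`. As drawn they fall into two groups. In acetoxymethyl and 1,3-dioxolan-2-yl there is oxygen in the group: acetoxymethyl has a methylene carbon on C2 that bears an ester oxygen, and 1,3-dioxolan-2-yl has a ring carbon on C2 that bears two oxygens. Cyclobutyl, isopropyl and propyl hold carbon and hydrogen alone; the carbon on C2 bears two further carbons in cyclobutyl and isopropyl, and one in propyl.

Open questions. How high is the climb for each member? What does the transition state look like, member by member? Which other quantity moves along with the barrier?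

First the convention: unless something else is named, an energy here is an electronic energy at ωB97M-V/def2-TZVP on geometries from B3LYP-D3(BJ)/def2-SVP in the gas phase and a barrier is counted from the complex of the two partners. Now the climbs. The lowest barrier in electronic energy above the complex of the two partners at ωB97M-V/def2-TZVP//B3LYP-D3(BJ)/def2-SVP in the gas phase in the series is 17.7 kcal/mol, for the 1,3-dioxolan-2-yl member. For one pair of the others, the barrier in electronic energy above the complex of the two partners at ωB97M-V/def2-TZVP//B3LYP-D3(BJ)/def2-SVP in the gas phase for the acetoxymethyl member, 19.0 kcal/mol, and that for the cyclobutyl member, 20.0 kcal/mol, are about the same. For the remaining pair, the barrier in electronic energy above the complex of the two partners at ωB97M-V/def2-TZVP//B3LYP-D3(BJ)/def2-SVP in the gas phase for the isopropyl member, 20.5 kcal/mol, and that for the propyl member, 20.6 kcal/mol, are about the same. Between them the members span a range of 2.9 kcal/mol between the lowest and the highest value of the barrier in electronic energy above the complex of the two partners at ωB97M-V/def2-TZVP//B3LYP-D3(BJ)/def2-SVP in the gas phase in the series.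

On to the saddle points, where charges and bond orders come in: the charges are IAO charges and the bond orders are of Wiberg's kind, in the IAO basis, at B3LYP-D3(BJ)/def2-SVP. Where on the path does the saddle point sit? The transition state is early in all five members. How far have the two forming bonds come? On average the two forming bonds stand at 25% of their change in bond order at the transition state of the 1,3-dioxolan-2-yl member, and on average the two forming bonds stand at 26% of their change in bond order at the transition state of the propyl member.

For the geometry, two members side by side: the optimised structures have lengths of 2.28 Å for C9-C2 and 2.35 Å for N8-C4 at the transition state of the 1,3-dioxolan-2-yl member and lengths of 2.30 Å for C9-C2 and 2.32 Å for N8-C4 at the transition state of the isopropyl member. How evenly do the two bonds change in those two? The calculation has a synchronicity of 0.87 at the transition state of the 1,3-dioxolan-2-yl member and a synchronicity of 0.88 at the transition state of the isopropyl member.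

Next, one charge, on the atom that carries the group. In rising order of the charge on C2 at the transition state: the 1,3-dioxolan-2-yl member, -0.15 e; the acetoxymethyl member, -0.11 e, and the cyclobutyl member, -0.10 e, and the isopropyl member, -0.10 e, and the propyl member, -0.09 e, about the same.

Now the reaction energies. In rising order of the reaction energy in electronic energy between the minima at the two ends of the path at ωB97M-V/def2-TZVP//B3LYP-D3(BJ)/def2-SVP in the gas phase: the 1,3-dioxolan-2-yl member, -56.0 kcal/mol, and the acetoxymethyl member, -55.9 kcal/mol, about the same; the cyclobutyl member, -54.0 kcal/mol; the propyl member, -52.7 kcal/mol, and the isopropyl member, -52.6 kcal/mol, about the same. Does the reaction energy go along with the barrier here? Among the five members, in every pair that differs in both, the lower barrier in electronic energy above the complex of the two partners at ωB97M-V/def2-TZVP//B3LYP-D3(BJ)/def2-SVP in the gas phase goes with the lower reaction energy between the minima at the two ends of the path; in one further pair the barrier differs though the reaction energy does not.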